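Which bonds change in the step `COc1cccc([C@:3]2(C)[CH2:2][C:9](=O)[O:5]2)c1>>COc1cccc([C:3](C)=[CH2:2])c1.O=[C:9]=[O:5]`, and how does this step stand within its class? C3 carries a methyl group and a phenyl ring, and that ring has a methoxy group meta to C3. C2 is a methylene carbon, bonded to C3 and C9. C9 is the carbonyl carbon, and it is bonded also to O5, the ring oxygen, which closes back to C3. The step drawn here, read from left to right, is a loss of carbon dioxide from a beta-lactone ([2+2] cycloreversion to an alkene). The reactant `COc1cccc([C@:3]2(C)[CH2:2][C:9](=O)[O:5]2)c1` is a lactone with a four-membered ring. Its configuration at C3 is drawn as a defined stereocentre, and the alkene product has no stereocentre. The product side holds two molecules. One is the alkene `[CH2:2]=[C:3](C)c1cccc(OC)c1`, whose methylene end is C2. The other is carbon dioxide, `O=[C:9]=[O:5]`, in which C9 is double-bonded to O5 and to its carbonyl oxygen. Two bonds of the ring are gone: C2-C9 breaks and C3-O5 breaks. These two bonds lie opposite each other in the ring. No new bond joins a pair of atoms that were unbonded in the reactant. C2-C3 rises to a double bond, and O5-C9 rises to a double bond. By reaction energy is meant the difference between the separate, relaxed molecules of the two sides; the geometries come from B3LYP-D3(BJ)/def2-SVP and stay the same at both levels; the energies are electronic, in the gas phase. This step's reaction energy reads -8.4 kcal/mol at M06-2X/def2-TZVP and -6.2 kcal/mol at ωB97M-V/def2-TZVP; that is a shift of +2.2 kcal/mol. For this class (172 counted steps), the shift has a median of +1.9 kcal/mol, eight of ten from +1.2 kcal/mol to +2.3 kcal/mol; this step is among those counted and lies inside that span. As to a further step of the class, its reaction energy at M06-2X/def2-TZVP plus 1.9 kcal/mol stands for the one at ωB97M-V/def2-TZVP, give or take 0.7 kcal/mol, that span's farthest reach from its median; such a margin covers the move from one level to the other and says nothing of the error left at the second. Applied to this step, the rule turns -8.4 kcal/mol into -6.5 kcal/mol (plus 1.9 kcal/mol); at ωB97M-V/def2-TZVP the calculation gives -6.2 kcal/mol, a gap of 0.3 kcal/mol, inside the margin.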